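The reaction is drawn as `[H]/[N:6]=[C:9](/N)[C:8](=O)[NH:3]N>>N[C:9]([NH:6][NH:3]N)=[C:8]=O`, and its left side shows the groups at the reacting atoms: an amino group on C9, a carbonyl oxygen on C8, one hydrogen on N6, and on N3 one hydrogen and a terminal amino group.

Sorted by what happens to the bonds, this step stands with steps that start from one molecule, from a public data set, recomputed alike, in which likewise a nitrogen-nitrogen bond forms, a carbon-nitrogen bond breaks, a carbon-carbon single bond becomes a double bond and a carbon-nitrogen double bond becomes a single bond. Membership goes by the changing bonds and by which of them share an atom, not by what else the molecule bears; the largest member has 9 non-hydrogen atoms.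

What kind of molecule is the reactant? It is an open chain with no ring, a hydrazide whose carbonyl carbon C8 is joined to the imine carbon C9. The imine nitrogen N6 is bonded to C9 alone among the heavy atoms, and N3 links C8 to the terminal nitrogen.

Which bonds change, and between which atoms? The N3-C8 bond breaks and a new bond N3-N6 forms, so N3, with its hydrogen and terminal amino group, passes from C8 to N6. C8-C9 rises to a double bond and C9-N6 drops to a single bond. At the saddle point the reacting atoms N3, C8, C9 and N6 form a ring of four atoms.

What is new in the product? The product `N[NH:3][NH:6][C:9](N)=[C:8]=O` is a ketene: C8 now bears just its oxygen and C9, each by a double bond, and N6 stands at the head of a chain of three nitrogen atoms.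

Both barriers are electronic energies in the gas phase, counted from the minimum at the reactant end of the path, on geometries from B3LYP-D3(BJ)/def2-SVP.

This step's barrier reads 94.2 kcal/mol at M06-2X/def2-TZVP and 93.0 kcal/mol at ωB97M-V/def2-TZVP, a move by -1.2 kcal/mol. For that change the class's median is -1.4 kcal/mol over 67 steps computed alike; eight of ten lie between -2.2 kcal/mol and -0.8 kcal/mol; this step lies inside that span. What carries over to a next step computed alike is the barrier at M06-2X/def2-TZVP plus the class's median, with an allowance of 0.8 kcal/mol, as an estimate of the barrier at ωB97M-V/def2-TZVP: eight of ten or more of the counted steps lay inside. With nothing added this step's barriers at M06-2X/def2-TZVP and at ωB97M-V/def2-TZVP lie 1.2 kcal/mol apart; with the median added the sum reads 92.8 kcal/mol and misses by 0.2 kcal/mol: within the allowance. This step is one of the 67 steps counted.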